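`CC(C)(C)[C:8]1=[CH:6][CH2:10][S:3](=O)(=O)[CH2:7][CH:1]=[CH:4]1`

Take C10-S3 and C7-S3, and find them in the reaction as drawn: `CC(C)(C)[C:8]1=[CH:6][CH2:10][S:3](=O)(=O)[CH2:7][CH:1]=[CH:4]1>>CC(C)(C)/[C:8]([CH:6]=[CH2:10])=[CH:4]/[CH:1]=[CH2:7].O=[S:3]=O`.

The step drawn here, read from left to right, is a cheletropic loss of sulfur dioxide from a 2,7-dihydrothiepine 1,1-dioxide to a hexa-1,3,5-triene whose middle double bond is cis along the chain.

What has to be made and what has to be broken? Both of those bonds break, and every other bond that changes joins atoms already bonded in the ring. What do you have on the left? You have a seven-membered ring of six carbons and one sulfur, running C8, C6, C10, S3, C7, C1, C4 and back to C8. S3 carries two oxygens and stands between C10 and C7, both methylene carbons. C6-C8 and C4-C1 are drawn double, and C8-C4 is drawn single. C8 carries a tert-butyl group, and C6, C4 and C1 carry one hydrogen each. What is new on the right? S3 departs with its two oxygens as sulfur dioxide, and the ring is open. C10-C6, C8-C4 and C1-C7 rise to double bonds, while C6-C8 and C4-C1 drop to single bonds. C10 and C7 are now methylene ends of the chain.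

On geometries from B3LYP-D3(BJ)/def2-SVP throughout: electronic energies in the gas phase, with barriers from the reactant at its lowest located minimum. This step's barrier is 22.1 kcal/mol at B3LYP-D3(BJ)/def2-SVP and 27.1 kcal/mol at B3LYP-D3(BJ)/def2-TZVP: it moves by +5.0 kcal/mol. That move has a median of +4.9 kcal/mol in its class (109 steps computed alike) and runs from +4.3 kcal/mol to +5.3 kcal/mol in eight of ten: this step lies inside that span. Take the barrier at B3LYP-D3(BJ)/def2-SVP of a next step computed alike and add the median of its class; the barrier at B3LYP-D3(BJ)/def2-TZVP should lie within 0.6 kcal/mol of that: in the class itself that held for eight of ten or more of the steps. This step's own barriers, 22.1 kcal/mol at B3LYP-D3(BJ)/def2-SVP and 27.1 kcal/mol at B3LYP-D3(BJ)/def2-TZVP, differ by 5.0 kcal/mol; adding the median gives 27.0 kcal/mol and leaves 0.1 kcal/mol: within the allowance. This step is one of the 109 steps counted. This step's barrier is better taken from ωB97M-V/def2-TZVP, which on the same geometries gives 39.2 kcal/mol.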